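Two reactions for my notes, the acetoxymethyl member `CC(=O)OC[N+:4]([BH-:8](C)C)=[CH2:7]>>CC(=O)OC[N:4]([B:8](C)C)[CH3:7]` and the 3-fluorophenyl member `C[BH-:8](C)[N+:4](c1cccc(F)c1)=[CH2:7]>>C[B:8](C)[N:4](c1cccc(F)c1)[CH3:7]`.

As drawn, from left to right, either reaction is a hydride shift from boron to carbon in the Lewis adduct of a borane and an imine.

Both reactants share one core: N4 is doubly bonded to the methylene carbon C7 and singly bonded to B8, and B8 carries two methyl groups and the hydrogen H8. As drawn, N4 has a formal plus charge and B8 a formal minus charge, and each molecule is neutral overall. The bond changes are the same in both reactions: H8-C7 forms, B8-H8 breaks, and C7-N4 drops to a single bond. The one group that differs is the third substituent on N4. In the acetoxymethyl member it is a methylene carbon bearing the oxygen of an acetate ester. In the 3-fluorophenyl member it is a benzene ring attached through one ring carbon, with fluorine at the meta position. Either way, the group sits directly on N4, next to both B8, which loses H8, and C7, which gains it. Each product has no formal charges: C7 and H8 now belong to a methyl group on N4, and B8 is bonded to N4 and its two methyl groups. N4 keeps the member's own group.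

No structure is optimised anew in the solvent model: the geometries are the gas-phase ones; either member's barrier starts from the reactant at its lowest located minimum; a gap is called only where it is larger than 1.0 kcal/mol; electronic energy and the level B3LYP-D3(BJ)/def2-SVP apply to every barrier here.

The acetoxymethyl member comes to a barrier of 25.4 kcal/mol in the gas phase, the 3-fluorophenyl member to one of 24.5 kcal/mol; the gap, 0.9 kcal/mol, is too close to call.

The barriers in a conductor-like polarizable continuum model of toluene are 27.2 kcal/mol for the acetoxymethyl member and 25.5 kcal/mol for the 3-fluorophenyl member; between the two lies a gap of 1.7 kcal/mol, the 3-fluorophenyl member being the lower.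

With the change of medium the acetoxymethyl member's barrier moves by +1.8 kcal/mol and the 3-fluorophenyl member's by +1.0 kcal/mol; the gap, the 3-fluorophenyl member's barrier less the acetoxymethyl member's, goes from -0.9 kcal/mol to -1.7 kcal/mol: a move of 0.8 kcal/mol.

With 115 pairs of 80 reactions of this class counted, barriers move by 1.4 kcal/mol in the median, gaps by 0.3 kcal/mol, each taken without its sign; in eight of ten pairs the gap moves by 0.6 kcal/mol at most; 75 of the pairs have a gap that is called in the gas phase: in the conductor-like model of toluene the order is kept in 71 of these, turned round in none and too close to call in 4; this pair is one of those counted.

Turning to a further pair of the class, take the gap in the gas phase as the estimate of the gap in the conductor-like model of toluene, usually to within 0.6 kcal/mol; against a gap's 0.3 kcal/mol, a barrier's own median move is 1.4 kcal/mol: twice as much or more; these numbers are on the change of medium alone, not on how true the continuum model is.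

With 0.8 kcal/mol, the move of this pair's gap lies beyond the allowance of 0.6 kcal/mol; in the gas phase the two are too close to call; in the conductor-like model of toluene the 3-fluorophenyl member has the lower barrier.

How often such an estimate holds was counted on some computed cases of the class; for further cases it may hold less often.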